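`O=[N+]([O-])c1cccc(-[n:8]2[c:3](=O)[o:2][c:5](-c3ccccc3)[n:9]2)c1`

Groups on the drawing: an aryl ring with a nitro group meta to the point of attachment sits on N8, an unsubstituted phenyl ring sits on C5, and C3 carries a carbonyl oxygen outside the ring. The reaction as drawn: `O=[N+]([O-])c1cccc(-[n:8]2[c:3](=O)[o:2][c:5](-c3ccccc3)[n:9]2)c1>>O=[C:3]=[O:2].O=[N+]([O-])c1cccc([N-:8][N+:9]#[C:5]c2ccccc2)c1`. The step drawn here, read from left to right, is a loss of carbon dioxide from a 1,3,4-oxadiazol-2(3H)-one to a nitrile imine.

The reactant is one five-membered ring joined to those two aryl rings. Walking round it: N8 is bonded to N9 and to the carbonyl carbon C3, C3 to the ring oxygen O2, O2 to C5, and C5 back to N9 by a double bond. N9 and O2 carry nothing outside the ring, and the ring atoms bear no hydrogen. N8 thus has two different neighbours in the ring: the carbonyl carbon on one side, a second nitrogen on the other.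

Two bonds break, C5-O2 and N8-C3. Those two cuts lift C3 and O2 out of the ring as one unit, still joined to each other and still holding the carbonyl oxygen. The nitrogen-nitrogen bond stays, and each aryl ring stays on its atom. C3-O2, a single bond in the ring, rises to a double bond. C5-N9 rises from a double to a triple bond.

One product is carbon dioxide, with C3 now double-bonded to both of its oxygens. The other is an open chain in place of the ring: N8 bears the nitrophenyl ring and a formal negative charge, N9 a formal positive charge, and C5 the phenyl ring and the triple bond to N9.

Counted from the reactant at its lowest located minimum: electronic energies, gas phase, geometries from B3LYP-D3(BJ)/def2-SVP throughout. This step's barrier reads 52.4 kcal/mol at B3LYP-D3(BJ)/def2-SVP and 58.7 kcal/mol at ωB97M-V/def2-TZVP, a move by +6.3 kcal/mol. The class's own record, 35 steps computed alike: a median move of +5.6 kcal/mol, eight of ten from +5.1 kcal/mol to +6.7 kcal/mol: this step lies inside that span. Add the class's median to a barrier at B3LYP-D3(BJ)/def2-SVP: in eight of ten or more of these steps the sum lay within 1.1 kcal/mol of the barrier at ωB97M-V/def2-TZVP; on a next step of the class allow for as much. For this step too the sum came within the allowance: 58.0 kcal/mol, 0.7 kcal/mol from its barrier at ωB97M-V/def2-TZVP.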